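Look at the drawing before you think about any energy. One molecule is `CC(C)/[CH:3]=[S+:2]/[O-:4]`. C3 carries an isopropyl group and one hydrogen, and it is double-bonded to S2. S2 bears the formal positive charge and is joined to O4, which bears the formal negative charge. The other molecule is `c1ccc(C[C:5]#[CH:9])nc1`. C9 is the end of the triple bond and carries one hydrogen. C5 is the inner carbon of that triple bond and carries a methylene group, and the methylene is attached to a pyridine ring at the carbon next to the ring nitrogen.

So what can these two do? The chain of C3, S2 and O4 offers two ends, and the triple bond offers two carbons, so there are two ways of joining them. On the path called substituted carbon at carbon, C3 goes to the alkyne carbon that bears the substituent: `CC(C)/[CH:3]=[S+:2]/[O-:4].c1ccc(C[C:5]#[CH:9])nc1>>CC(C)[C@H:3]1[S:2][O:4][CH:9]=[C:5]1Cc1ccccn1`. Here C3-C5 forms and O4-C9 forms. On the path called substituted carbon at oxygen, the pairing is crossed: `CC(C)/[CH:3]=[S+:2]/[O-:4].c1ccc(C[C:5]#[CH:9])nc1>>CC(C)[C@H:3]1[S:2][O:4][C:5](Cc2ccccn2)=[CH:9]1`. Here C3-C9 forms and O4-C5 forms. Either way the product holds a ring of five atoms, with sulfur and oxygen next to each other in it. On both paths C3-S2 drops to a single bond and C5-C9 drops to a double bond.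

Which pairing would you bet on from the structures alone? The forecaster reasoned that the positively charged sulfur would pull density from C3 and leave it the electrophilic end. It reasoned that O4 would be the nucleophilic end. The forecaster judged that the terminal carbon C9 would be the nucleophilic alkyne carbon and that C5 would be the more electron-poor one. The pairing of C9 with C3 and of O4 with C5 should therefore be the electronic match. The forecaster argued that the isopropyl group on C3 would lean away more freely beside C9 than beside the substituted C5. It thought that small oxygen would tolerate the substituted carbon easily. The forecaster expected that the substituted carbon at oxygen path would have the lower barrier.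

Unless something else is named, an energy here is an electronic energy at ωB97M-V/def2-TZVP on geometries from B3LYP-D3(BJ)/def2-SVP in the gas phase, and a barrier is counted from the separated molecules. The blind forecast that the substituted carbon at oxygen path would have the lower barrier does not hold: the barrier in electronic energy above the separated molecules at ωB97M-V/def2-TZVP//B3LYP-D3(BJ)/def2-SVP in the gas phase on the substituted carbon at carbon path, 21.2 kcal/mol, and that on the substituted carbon at oxygen path, 20.3 kcal/mol, are about the same. Set side by side, the barrier in electronic energy above the separated molecules at ωB97M-V/def2-TZVP//B3LYP-D3(BJ)/def2-SVP in the gas phase of the substituted carbon at oxygen path and that of the substituted carbon at carbon path lie 0.9 kcal/mol apart, which counts as about the same. The substituted carbon at oxygen path and the substituted carbon at carbon path lie too close to name a winner.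

Now walk along each path to its transition state. At each one the reacting atoms form a ring of five atoms. How far along are the new bonds? By bond order is meant the Wiberg bond order in the IAO basis, by charge the IAO charge, at B3LYP-D3(BJ)/def2-SVP. Take one path at a time. The calculation has lengths of 2.27 Å for C3-C5 and 2.07 Å for O4-C9 at the transition state of the substituted carbon at carbon path. At the transition state of the substituted carbon at carbon path, C3-C5 and O4-C9 are about equally far along. Turn to the crossed pairing, where the optimised structure has lengths of 2.11 Å for C3-C9 and 2.37 Å for O4-C5 at the transition state of the substituted carbon at oxygen path. At the transition state of the substituted carbon at oxygen path, C3-C9 is further along than O4-C5. And where do both saddle points stand on their paths? The transition state is early in both paths.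

What about the charges? Start with the two atoms of the chain that form new bonds. The charge on C3 at the transition state of the substituted carbon at carbon path, -0.27 e, and that at the transition state of the substituted carbon at oxygen path, -0.25 e, are about the same. At the oxygen, the charge on O4 at the transition state of the substituted carbon at carbon path, -0.69 e, is more positive than that at the transition state of the substituted carbon at oxygen path, -0.76 e. Now the alkyne carbons, which carry a charge of -0.09 e on C5 at the transition state of the substituted carbon at carbon path and a charge of -0.13 e on C9. Across the fork they carry a charge of -0.25 e on C9 at the transition state of the substituted carbon at oxygen path and a charge of 0.07 e on C5.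

And the products? The reaction energy in electronic energy between the separate, relaxed molecules of the two sides at ωB97M-V/def2-TZVP//B3LYP-D3(BJ)/def2-SVP in the gas phase on the substituted carbon at carbon path, -53.2 kcal/mol, is higher than that on the substituted carbon at oxygen path, -54.7 kcal/mol. Finally, set the two barriers beside each other once again: the barrier in electronic energy above the separated molecules at B3LYP-D3(BJ)/def2-SVP in the gas phase on the substituted carbon at carbon path, 9.8 kcal/mol, is higher than that on the substituted carbon at oxygen path, 8.2 kcal/mol.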